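Student: How hard is it for the hydrogen to get across in `C/[C:4]([CH3:8])=[CH:5]/[CH:2]=[N:1]/Cc1ccccc1>>C[C:4](=[CH2:8])/[CH:5]=[CH:2]\[NH:1]Cc1ccccc1`, and what does the transition state look like?

On first sight of these two structures the forecaster pictured a hydrogen travelling along a conjugated chain. Let us read the drawing with that thought in mind. H8 sits on the methyl carbon C8, and C8 is bonded to C4. C4 is joined to C5, C5 to C2, and C2 to the imine nitrogen N1, which carries the benzyl group. As drawn, H8-N1 forms and H8-C8 breaks. C8-C4 and C5-C2 rise to double bonds, while C4-C5 and C2-N1 drop to single bonds. As drawn, from left to right, this step is a [1,5] sigmatropic shift of hydrogen from a methyl group, cis to the imine carbon and facing the lone pair of nitrogen, to the nitrogen of a 1-azadiene, giving a dienamine.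

Now follow the forecaster's reasoning on the cost. The forecaster mistakenly judged the carbon-hydrogen bond at the methyl group to be strong and unactivated, though that bond is allylic and so activated. It reasoned that the hydrogen would have to travel a fairly long arc while the double bonds reorganized. Nitrogen should be a better hydrogen acceptor than carbon, which would pull the barrier somewhat below that of the all-carbon analogue. From these arguments the forecaster guessed a figure for the barrier. The hydrogen should stand roughly midway between C8 and N1 at the transition state. The forecaster expected the forming nitrogen-hydrogen distance to be the shorter of the two because a nitrogen-hydrogen bond should be shorter at equilibrium. The transition state should be central, leaning toward neither end.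

With that in hand, we can turn to the calculation. Energies are given in electronic energy at ωB97M-V/def2-TZVP//B3LYP-D3(BJ)/def2-SVP in the gas phase, unless something else is named, and a barrier is counted from the minimum at the reactant end of the path.

Does a surrounding medium move the climb? Going from the gas phase to the SMD (solvation model based on density) continuum model of acetonitrile at B3LYP-D3(BJ)/def2-SVP, in electronic energy, moves the barrier, counted from the reactant at its lowest located minimum, by 0.4 kcal/mol, which counts as about the same. For the other solvent, going from the gas phase to the SMD (solvation model based on density) continuum model of toluene at B3LYP-D3(BJ)/def2-SVP, in electronic energy, moves the barrier, counted from the reactant at its lowest located minimum, by 0.4 kcal/mol, which counts as about the same.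

Now the height itself. With the saddle point and the minima on both sides kept as optimised at B3LYP-D3(BJ)/def2-SVP, the barrier in electronic energy above the minimum at the reactant end of the path in the gas phase comes to 25.6 kcal/mol at B3LYP-D3(BJ)/def2-SVP, 28.9 kcal/mol at B3LYP-D3(BJ)/6-31G(d), 26.9 kcal/mol at B3LYP-D3(BJ)/def2-TZVP, 28.2 kcal/mol at ωB97X-D/def2-TZVP and 28.9 kcal/mol at ωB97M-V/def2-TZVP. The blind forecast of 33.0 kcal/mol for the barrier in electronic energy above the minimum at the reactant end of the path at ωB97M-V/def2-TZVP//B3LYP-D3(BJ)/def2-SVP in the gas phase lies 4.1 kcal/mol over the calculated value.

The two ends of the path sit apart by a reaction energy of 2.6 kcal/mol in electronic energy between the minima at the two ends of the path at ωB97M-V/def2-TZVP//B3LYP-D3(BJ)/def2-SVP in the gas phase. Between those ends, the path runs in one stage.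

Next, look at the geometry around the travelling hydrogen. Take the bond that breaks, where the optimised structures have an H8-C8 distance of 1.11 Å at the reactant end of the path and an H8-C8 distance of 1.39 Å at the transition state. The forecast of 1.40 Å for H8-C8 is 0.01 Å longer than the calculated value and counts as a hit. The forming bond comes next, with an H8-N1 distance of 1.02 Å at the product end of the path and an H8-N1 distance of 1.32 Å at the transition state. The forecast of 1.35 Å for H8-N1 is 0.03 Å longer than the calculated value and counts as a hit.

Distances are one view of the saddle point, and the electrons give another. Bond orders are Wiberg bond orders in the IAO basis and charges are IAO charges, at B3LYP-D3(BJ)/def2-SVP. Around the hydrogen the calculation has a bond order of 0.44 for H8-N1 at the transition state and a bond order of 0.45 for H8-C8. The chain carries a bond order of 1.32 for C8-C4 and a bond order of 1.45 for C4-C5. Toward the nitrogen end stand a bond order of 1.35 for C5-C2 and a bond order of 1.53 for C2-N1.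

Charges are best read atom by atom, from the reactant onward. The hydrogen itself appears as H8 with a charge of 0.15 e at the reactant end of the path and H8 with a charge of 0.21 e at the transition state. Its old partner appears as C8 with a charge of -0.39 e at the reactant end of the path and C8 with a charge of -0.47 e at the transition state. Its new partner appears as N1 with a charge of -0.29 e at the reactant end of the path and N1 with a charge of -0.28 e at the transition state.

So how far have the bonds come? H8-N1 stands at 50% of its change in bond order, and H8-C8 stands at 53% of its change in bond order. On average the two forming and breaking bonds stand at 51% of their change in bond order, with a synchronicity of 0.97 at the transition state. At the transition state, H8-C8 and H8-N1 are about equally far along. The blind forecast that the transition state would be central holds: the saddle point is central.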